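`C[C:2]#[N+:4][S-:3].C[C:6](C)=[CH:1]c1ccoc1`

Let us start with what stands on the board. On the left, a methyl group sits on C2, and C2 is triple-bonded to N4, which carries S3 at the end of the chain. N4 bears the formal positive charge and S3 the formal negative one. In the other molecule, C6 carries two methyl groups, and C1 carries one hydrogen and a furan ring. We write it all out: `C[C:2]#[N+:4][S-:3].C[C:6](C)=[CH:1]c1ccoc1>>C[C:2]1=[N:4][S:3][C@H:1](c2ccoc2)[C:6]1(C)C`.

As drawn, from left to right, this step is a 1,3-dipolar cycloaddition of a nitrile sulfide to an alkene.

Two bonds form, C2-C6 and S3-C1. C2-N4 goes from triple to double as drawn, and C6-C1 drops to a single bond. The product carries a five-membered ring of three carbons, one nitrogen and one sulfur.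

What might we look for before any energy goes up? The forecaster reasoned that a nitrile sulfide should be an intrinsically reactive dipole with a small frontier-orbital gap. It thought the two methyl groups on C6 and the furan ring on C1 would make the approach costly. The forecaster expected the alkene to lose its conjugation with the furan ring on the way to the saddle point. The forecaster concluded that the barrier should lie somewhat above that of an unhindered terminal alkene.

For the far end of the path, the forecaster reasoned that two strong new bonds should replace one unit of the carbon-carbon double bond and one unit of the carbon-nitrogen triple bond. It reasoned that the high-energy dipole would be used up. The forecaster judged the step to be strongly downhill, and it expected the lost conjugation and the quaternary carbon to temper that along with a carbon-sulfur bond of limited strength.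

Now for the numbers, and first our convention: energies are given in electronic energy at ωB97M-V/def2-TZVP//B3LYP-D3(BJ)/def2-SVP in the gas phase, unless something else is named, and a barrier is counted from the separated molecules. The calculation gives a 14.6 kcal/mol barrier in electronic energy above the separated molecules at ωB97M-V/def2-TZVP//B3LYP-D3(BJ)/def2-SVP in the gas phase. The blind forecast of 14.0 kcal/mol for the barrier in electronic energy above the separated molecules at ωB97M-V/def2-TZVP//B3LYP-D3(BJ)/def2-SVP in the gas phase was 0.6 kcal/mol too low, which counts as a hit.

And if the zero moves to the complex of the two partners? That zero gives a 22.4 kcal/mol barrier in electronic energy above the complex of the two partners at ωB97M-V/def2-TZVP//B3LYP-D3(BJ)/def2-SVP in the gas phase. We can also set the two zeros side by side on the level of the geometries. Counted from the complex of the two partners the barrier in electronic energy at B3LYP-D3(BJ)/def2-SVP in the gas phase is 9.2 kcal/mol higher than counted from the separated molecules. Keep basis-set superposition in mind: with a double-zeta basis, partners that sit close use each other's basis functions, so the complex and the saddle point both come out a few kcal/mol too low relative to the separated molecules.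

Now we keep the geometries and change the method. On the geometries optimised at B3LYP-D3(BJ)/def2-SVP, the saddle point's and those of the minima on both sides, the barrier in electronic energy above the separated molecules in the gas phase comes to 9.2 kcal/mol at B3LYP-D3(BJ)/def2-SVP, 9.7 kcal/mol at B3LYP-D3(BJ)/6-31G(d), 16.1 kcal/mol at M06-2X/def2-TZVP, 16.4 kcal/mol at ωB97X-D/def2-TZVP and 14.6 kcal/mol at ωB97M-V/def2-TZVP. We take the shifts in turn. Set against B3LYP-D3(BJ)/def2-SVP, B3LYP-D3(BJ)/6-31G(d)//B3LYP-D3(BJ)/def2-SVP moves the barrier, counted from the separated molecules, by 0.5 kcal/mol, which counts as about the same, both in electronic energy in the gas phase. Set against B3LYP-D3(BJ)/def2-SVP, M06-2X/def2-TZVP//B3LYP-D3(BJ)/def2-SVP raises the barrier, counted from the separated molecules, by 7.0 kcal/mol, both in electronic energy in the gas phase, while set against B3LYP-D3(BJ)/def2-SVP, ωB97X-D/def2-TZVP//B3LYP-D3(BJ)/def2-SVP raises the barrier, counted from the separated molecules, by 7.2 kcal/mol, both in electronic energy in the gas phase.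

Last, we surround the molecules with a continuum. Going from the gas phase to a conductor-like polarizable continuum model of toluene at B3LYP-D3(BJ)/def2-SVP, in electronic energy, raises the barrier, counted from the separated molecules, by 1.7 kcal/mol, and going from the gas phase to the SMD (solvation model based on density) continuum model of toluene at B3LYP-D3(BJ)/def2-SVP, in electronic energy, raises the barrier, counted from the separated molecules, by 3.8 kcal/mol. For the other solvent on the board, going from the gas phase to a conductor-like polarizable continuum model of acetonitrile at B3LYP-D3(BJ)/def2-SVP, in electronic energy, raises the barrier, counted from the separated molecules, by 3.2 kcal/mol, and going from the gas phase to the SMD (solvation model based on density) continuum model of acetonitrile at B3LYP-D3(BJ)/def2-SVP, in electronic energy, raises the barrier, counted from the separated molecules, by 4.5 kcal/mol.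

Where does the step lead? The path ends with a reaction energy in electronic energy between the minima at the two ends of the path at B3LYP-D3(BJ)/def2-SVP in the gas phase that comes to -30.3 kcal/mol. Next stands a reaction energy in electronic energy between the minima at the two ends of the path at ωB97M-V/def2-TZVP//B3LYP-D3(BJ)/def2-SVP in the gas phase that comes to -40.4 kcal/mol. Our final entry is a reaction energy in electronic energy between the separate, relaxed molecules of the two sides at ωB97M-V/def2-TZVP//B3LYP-D3(BJ)/def2-SVP in the gas phase that comes to -48.2 kcal/mol. The blind forecast of -40.0 kcal/mol for the reaction energy in electronic energy between the separate, relaxed molecules of the two sides at ωB97M-V/def2-TZVP//B3LYP-D3(BJ)/def2-SVP in the gas phase was 8.2 kcal/mol too high.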